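On the board, `C(/C=C/CN1CCN(CC1)C)(=O)N[c:5]1c(OC)cc2ncnc(c2[cH:7]1)N1CCc2ccccc21.[CH3:1]>>[C@@H:7]1([CH3:1])[C:5](NC(=O)/C=C/CN2CCN(C)CC2)C(OC)=Cc2c1c(N1CCc3ccccc31)ncn2`, we have one bond to make, C7-C1, and none to break. The drawing shows an attack of a small carbon radical at a carbon of a six-membered aromatic ring.

Let us read the atoms around that bond. The methyl radical brings C1, a carbon with three hydrogens. In the substrate, C7 carries a hydrogen and stands in the ring between C5 and a ring-fusion carbon. C5 carries the amide nitrogen, and its other ring neighbour bears the methoxy group. On the right of the arrow, C7 bears both that hydrogen and the methyl group, and C5 is drawn as the radical centre. C7-C5 is an aromatic ring bond on the left of the arrow and a single bond on the right.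

Two questions go on the board. How far apart are C7 and C1 at the transition state? And how much of the change in C7-C5 shows there?

We write down C7-C5 at 1.37 Å at the reactant end of the path as our reference. Next to it go C7-C1 at 2.24 Å at the saddle and C7-C5 at 1.39 Å at the transition state. The final picture on the board has C7-C1 at 1.55 Å at the product end and C7-C5 at 1.49 Å at the path's end.

Now for the energies: the measure is gas-phase electronic energy, from the isolated molecules. Behind the geometries and energies stands a neural network potential named OrbMol v2.

How high is the climb to that saddle point? The calculation finds a 4.9 kcal/mol barrier. And where does the step finish? The computed step has a reaction energy of -24.3 kcal/mol, between the isolated, relaxed molecules of the two sides. The barrier belongs to a single starting conformer. The potential was trained to match ωB97M-V with def2-TZVPD. To agree with DFT on similar steps, the energy of the separated reactants was raised by four tenths of a kcal/mol.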